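`Cl[C:2](/[CH:4]=[CH:1]\[CH:11]=[CH:5]/[CH3:8])=[CH:3]\Cl`

You want the bonds to be made and broken, H8-C3 and H8-C8, so read them off the reaction as drawn: `Cl[C:2](/[CH:4]=[CH:1]\[CH:11]=[CH:5]/[CH3:8])=[CH:3]\Cl>>Cl/[C:2](=[CH:4]/[CH:1]=[CH:11]\[CH:5]=[CH2:8])[CH2:3]Cl`. The step drawn here, read from left to right, is a [1,7]-sigmatropic hydrogen shift.

What are you looking at on the left? An open chain of seven carbons, running C3, C2, C4, C1, C11, C5, C8, with three double bonds that alternate with single bonds. What sits at the two ends of that chain? C8 is a methyl carbon: it bears three hydrogens, and H8 is one of them. C3 is a carbon of a double bond: it bears one chlorine and one hydrogen. Its neighbour C2 bears the second chlorine and no hydrogen, and C4, C1, C11 and C5 bear one hydrogen each.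

Which bonds change? H8-C8 breaks and H8-C3 forms. That is one bond broken and one bond made, and H8 now stands at the opposite end of the chain. What happens to the carbons between those two ends? Every carbon-carbon bond of the chain changes its drawn order. C2-C3 drops to a single bond, C1-C4 drops to a single bond, and C5-C11 drops to a single bond. C8-C5 rises to a double bond, C4-C2 rises to a double bond, and C11-C1 rises to a double bond. Both carbon-chlorine bonds stay in place.

And the product, `[CH2:8]=[CH:5]/[CH:11]=[CH:1]\[CH:4]=[C:2](\Cl)[CH2:3]Cl`? It is again an open chain with three double bonds. What is new sits at its ends: C8 is a methylene end bearing two hydrogens, and C3 is a saturated carbon bearing the former H8, a second hydrogen and its chlorine, so a chloromethyl group stands on C2.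

B3LYP-D3(BJ)/def2-SVP for energies, geometries and harmonic frequencies alike, an ideal gas at 298.15 K and 1 atm; in this class one molecule passes through the saddle point, and barriers count from the reactant at its lowest located minimum. From electronic to Gibbs free energy a barrier adds three changes: zero-point energy, thermal enthalpy, and entropy times minus the temperature. In electronic energy 21.6 kcal/mol, in free energy 21.3 kcal/mol: this reaction's correction comes to -0.3 kcal/mol. In the 333 reactions counted for this class the median correction is -0.6 kcal/mol, four in five from -1.4 kcal/mol to 0.0 kcal/mol; here it lies inside that range. For a further reaction of the class: its electronic barrier less 0.6 kcal/mol, margin 0.8 kcal/mol: enough in at least four of five counted reactions. Here: 21.6 kcal/mol less 0.6 kcal/mol leaves 21.0 kcal/mol, against 21.3 kcal/mol computed: 0.3 kcal/mol apart, inside the margin. B3LYP-D3(BJ)/def2-SVP puts this step's electronic barrier too low: on the same geometries ωB97M-V/def2-TZVP gives 28.7 kcal/mol.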